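What is the barrier of the step `CN(C)C(=O)[CH:8]=[N+:3]=[N-:9].c1coc([C:6]#[CH:7])c1>>CN(C)C(=O)[C@H:8]1[N:3]=[N:9][C:6](c2ccco2)=[CH:7]1`, and on which choices does the number quoted for it depend?

The ring of five atoms in which the bonds change runs C8, N3, N9, C6, C7. In the first partner, `CN(C)C(=O)[CH:8]=[N+:3]=[N-:9]`, C8 carries the dimethylamide group and a hydrogen, and the chain C8, N3, N9 has its formal positive charge on N3 and its formal negative charge on N9. In the second partner, `[CH:7]#[C:6]c1ccco1`, C6 carries the furan ring and C7 carries a hydrogen. Two bonds form: C8-C7 and N9-C6. C8-N3 drops to a single bond, and C7-C6 drops to a double bond. As drawn, from left to right, this step is a 1,3-dipolar cycloaddition of a diazo compound to an alkyne. At the transition state the carbonyl group on C8 is s-trans, with its oxygen on the side of its bond to C8 away from the double bond C8-N3.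

How high is the saddle point, which kind of energy is being quoted, and from which starting point is it counted? The setting, unless another is named: electronic energy, ωB97M-V/def2-TZVP//B3LYP-D3(BJ)/def2-SVP, the gas phase, with a barrier measured from the separated molecules. On that footing the saddle point carries a 19.2 kcal/mol barrier above the separated molecules, in electronic energy at ωB97M-V/def2-TZVP//B3LYP-D3(BJ)/def2-SVP in the gas phase.

Now the kinds of energy, one after the other. Adding the vibrational ground state gives a 20.3 kcal/mol barrier above the separated molecules, in electronic energy with zero-point energy at ωB97M-V/def2-TZVP//B3LYP-D3(BJ)/def2-SVP in the gas phase. The next kind brings a 19.9 kcal/mol barrier above the separated molecules, in enthalpy at ωB97M-V/def2-TZVP//B3LYP-D3(BJ)/def2-SVP in the gas phase. The step then has a 32.3 kcal/mol barrier above the separated molecules, in free energy (harmonic, 1 atm) at ωB97M-V/def2-TZVP//B3LYP-D3(BJ)/def2-SVP in the gas phase. A separate treatment of the soft vibrations gives a 33.8 kcal/mol barrier above the separated molecules, in free energy (low modes after Grimme, 1 atm) at ωB97M-V/def2-TZVP//B3LYP-D3(BJ)/def2-SVP in the gas phase. The standard state of a free energy for dissolved species is the fixed concentration at which each of them is counted. On that basis the calculation gives a 30.4 kcal/mol barrier above the separated molecules, in free energy (harmonic, 1 M) at ωB97M-V/def2-TZVP//B3LYP-D3(BJ)/def2-SVP in the gas phase. The soft vibrations, treated as before, give a 31.9 kcal/mol barrier above the separated molecules, in free energy (low modes after Grimme, 1 M) at ωB97M-V/def2-TZVP//B3LYP-D3(BJ)/def2-SVP in the gas phase.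

From where else can the count start? The two partners also form a complex at the reactant end of the path, and that minimum is a starting point of its own. Counted from there, the saddle point has a 24.0 kcal/mol barrier above the complex of the two partners, in free energy (harmonic, 1 M) at ωB97M-V/def2-TZVP//B3LYP-D3(BJ)/def2-SVP in the gas phase. The bare electronic energy from the same minimum yields a 22.5 kcal/mol barrier above the complex of the two partners, in electronic energy at ωB97M-V/def2-TZVP//B3LYP-D3(BJ)/def2-SVP in the gas phase. Counted from the complex of the two partners the barrier in electronic energy at B3LYP-D3(BJ)/def2-SVP in the gas phase is 6.4 kcal/mol higher than counted from the separated molecules. The depth of the complex is no sharp number here: in a double-zeta basis close partners borrow each other's basis functions, and that lowers both the complex and the transition state by a few kcal/mol against the separated molecules.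

The path ends at the product `CN(C)C(=O)[C@@H]1C=C(c2ccco2)N=N1`. The step has a reaction energy of -41.1 kcal/mol between the minima at the two ends of the path, in electronic energy at B3LYP-D3(BJ)/def2-SVP in the gas phase. The same step has a reaction energy of -46.0 kcal/mol between the minima at the two ends of the path, in electronic energy at ωB97M-V/def2-TZVP//B3LYP-D3(BJ)/def2-SVP in the gas phase.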